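`C[C:9]1=[C:5](F)[CH2:4][C:1](=O)[O:2][CH2:8]1>>C[C:9]([C:5](F)=[CH2:4])=[CH2:8].O=[C:1]=[O:2]`

`C[C:9]1=[C:5](c2ccncc2)[CH2:4][C:1](=O)[O:2][CH2:8]1>>C[C:9]([C:5](c1ccncc1)=[CH2:4])=[CH2:8].O=[C:1]=[O:2]`

The pair shown is made of two reactions of a single class: from left to right as drawn, a retro-hetero-Diels-Alder loss of carbon dioxide from a 3,6-dihydro-2-pyranone to a diene each time.

One thing separates the two drawings: the group on C5, a fluorine atom in the fluoro member and a 4-pyridyl ring in the 4-pyridyl member, joined there through the ring carbon opposite its nitrogen. On the left-hand side of each reaction stands one molecule, a six-membered ring that holds one oxygen atom and a carbonyl group. On the right-hand side stand two molecules: a diene and carbon dioxide. The bond changes are the same for both members. C4-C1 and C8-O2 break, and the ring is gone. C4-C5, C9-C8 and O2-C1 are single bonds on the left-hand side and double bonds on the right-hand side. C5-C9 is a double bond on the left-hand side and a single bond on the right-hand side. That leaves C4, C5, C9 and C8 as the chain of the diene, and C1 with O2 and the carbonyl oxygen as carbon dioxide. On the left-hand side the changed group sits on C5, itself an atom whose bonds change: C4-C5 and C5-C9 end there. C5 is next to C4, one end of the broken C4-C1. On the right-hand side the group sits on C5 as an inner carbon of the diene, and the carbon dioxide carries none of it.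

The structures of reactants and products were optimised once, in the gas phase, and both media use them; lower means more negative or less positive, and a lower member is named only where the two differ by more than 1.0 kcal/mol; the level B3LYP-D3(BJ)/def2-SVP and electronic energy are common to the four reaction energies; for both members the reaction energy is taken between the separate, relaxed molecules of the two sides, right-hand side less left-hand side. The reaction energies in the gas phase are 1.7 kcal/mol (the fluoro member) and 4.1 kcal/mol (the 4-pyridyl member), so that the fluoro member lies 2.4 kcal/mol lower. Taken in a conductor-like polarizable continuum model of acetonitrile, the reaction energy is 5.0 kcal/mol in the fluoro member's case and 8.6 kcal/mol in the 4-pyridyl member's; the two differ by 3.6 kcal/mol, with the fluoro member the lower. Subtracting the fluoro member's reaction energy from the 4-pyridyl member's gives the energy of a formal exchange: the 4-pyridyl member's reaction forwards, the fluoro member's backwards. Putting the conductor-like model of acetonitrile in place of the gas phase shifts the fluoro member's reaction energy by +3.3 kcal/mol and the 4-pyridyl member's by +4.5 kcal/mol; that takes the difference from +2.4 kcal/mol to +3.6 kcal/mol: a change of 1.2 kcal/mol. The count for this class covers 300 pairs built from 247 reactions: signs aside, the median is 3.2 kcal/mol for a reaction energy's shift and 0.5 kcal/mol for a difference's change, and 1.0 kcal/mol bounds the change in eight pairs out of ten; of 215 pairs with a lower member in the gas phase, that member is still the lower in the conductor-like model of acetonitrile in 198, the other one in 1, and the call is too close in 16; that count includes this pair. Given a further pair from this class, the difference in the gas phase is kept as the estimate in the conductor-like model of acetonitrile, with 1.0 kcal/mol either way covering eight cases out of ten; of the 215 ranked pairs the ranking survives in 198; one reaction energy alone shifts by 3.2 kcal/mol in the median, at least double the 0.5 kcal/mol of a difference; the accuracy of the continuum model is not what these counts test. The rule, applied to this pair, misses by 1.2 kcal/mol, outside the 1.0 kcal/mol allowed; in the gas phase as in the conductor-like model of acetonitrile, the lower reaction energy belongs to the fluoro member.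

How often such an estimate holds was counted on some computed cases of the class; for further cases it may hold less often.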